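`N#Cc1ccc([N:5]=[N+:7]=[N-:4])cc1.C1C[CH:1]=[CH:6]O1`

The question is how high the barrier is when an azide adds across the double bond of a cyclic ether, as the group on N5 of the azide is changed, and which other quantity changes from member to member with that barrier.

The one position that varies is the group on N5, and four groups are tried there: 4-cyanophenyl, pentafluorophenyl, 2-chlorophenyl and 3-chlorophenyl. The four azides are `N#Cc1ccc(N=[N+]=[N-])cc1`, `[N-]=[N+]=Nc1c(F)c(F)c(F)c(F)c1F`, `[N-]=[N+]=Nc1ccccc1Cl` and `[N-]=[N+]=Nc1cccc(Cl)c1`. Their partner is one and the same molecule in every member, `C1=COCC1`, a ring of five atoms with one oxygen and one carbon-carbon double bond.

The reaction of the 4-cyanophenyl member, with the reacting atoms labelled, is `N#Cc1ccc([N:5]=[N+:7]=[N-:4])cc1.C1C[CH:1]=[CH:6]O1>>N#Cc1ccc([N:5]2[N:7]=[N:4][C@H:1]3CCO[C@@H:6]23)cc1`. The other three members carry the same numbers on the same atoms. N5 is the nitrogen bonded to the phenyl ring, N7 is the central nitrogen and N4 is the terminal nitrogen. C1 is the alkene carbon bonded to a methylene group, and C6 is the alkene carbon bonded to the ring oxygen.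

What all members share can be read off this drawing. N4-C1 forms and N5-C6 forms, and these two new bonds join both ends of the azide unit to the alkene. N5-N7 drops to a single bond, and C6-C1 drops to a single bond. The plus charge drawn on N7 and the minus charge drawn on N4 are absent from the drawn product. The product holds a new ring of five atoms, N5, N7, N4, C1 and C6, and this ring shares C1 and C6 with the oxygen ring. At the transition state the reacting atoms form a ring of five atoms in all four members.

The atoms that take up the new bonds are thus alike throughout. What differs sits on the phenyl ring bonded to N5, outside the forming ring. The 4-cyanophenyl member has its cyano group on the ring carbon opposite the one bonded to N5, three ring bonds away from it. The pentafluorophenyl member has fluorine on all five of the remaining ring carbons. The 2-chlorophenyl member has one chlorine on a ring carbon directly next to the one bonded to N5. The 3-chlorophenyl member has one chlorine two ring bonds away from that carbon.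

The members can be grouped by the place of these atoms. The pentafluorophenyl member has fluorine on both neighbours of the ring carbon bonded to N5, and the 2-chlorophenyl member has chlorine on one of those neighbours. The 4-cyanophenyl and 3-chlorophenyl members have hydrogen on both neighbours.

Several things are open. How high is the barrier in each member? Does the reaction energy change along with it? What does the transition state look like in each member?

The barriers come to begin with. What follows is electronic energy at ωB97M-V/def2-TZVP on geometries from B3LYP-D3(BJ)/def2-SVP in the gas phase, with each barrier counted from the separated molecules, wherever nothing else is named. Side by side, the barrier in electronic energy above the separated molecules at ωB97M-V/def2-TZVP//B3LYP-D3(BJ)/def2-SVP in the gas phase for the 4-cyanophenyl member, 14.9 kcal/mol, is higher than that for the pentafluorophenyl member, 13.0 kcal/mol. The two members bearing chlorine stand side by side as well: the barrier in electronic energy above the separated molecules at ωB97M-V/def2-TZVP//B3LYP-D3(BJ)/def2-SVP in the gas phase for the 2-chlorophenyl member, 14.7 kcal/mol, is lower than that for the 3-chlorophenyl member, 15.9 kcal/mol. The four barriers span a range of 2.9 kcal/mol between the lowest and the highest value of the barrier in electronic energy above the separated molecules at ωB97M-V/def2-TZVP//B3LYP-D3(BJ)/def2-SVP in the gas phase in the series.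

Does the reaction energy change along with the barrier? In rising order of the reaction energy in electronic energy between the separate, relaxed molecules of the two sides at ωB97M-V/def2-TZVP//B3LYP-D3(BJ)/def2-SVP in the gas phase: the 2-chlorophenyl member, -38.5 kcal/mol, and the 4-cyanophenyl member, -38.3 kcal/mol, and the pentafluorophenyl member, -38.2 kcal/mol, and the 3-chlorophenyl member, -37.6 kcal/mol, about the same.

Next come the two gaps at the saddle point, one quantity at a time. How long is N5-C6 in each member? In rising order of the length of N5-C6 at the transition state: the 2-chlorophenyl member, 2.28 Å; the 3-chlorophenyl member, 2.35 Å, and the pentafluorophenyl member, 2.36 Å, and the 4-cyanophenyl member, 2.38 Å, about the same. And what of N4-C1 in the same structures? The optimised structures have N4-C1 measuring 2.07 Å at the transition state of the 4-cyanophenyl member and N4-C1 measuring 2.10 Å at the transition state of the pentafluorophenyl member. They also have N4-C1 measuring 2.08 Å at the transition state of the 2-chlorophenyl member and N4-C1 measuring 2.08 Å at the transition state of the 3-chlorophenyl member.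

The next measure is bond order, and by bond order is meant the Wiberg bond order in the IAO basis, at B3LYP-D3(BJ)/def2-SVP. Where on the path does the saddle point stand? The transition state is early in all four members. On average the two forming bonds stand at 30% of their change in bond order at the transition state of the 4-cyanophenyl member, and on average the two forming bonds stand at 29% of their change in bond order at the transition state of the pentafluorophenyl member. On average the two forming bonds stand at 32% of their change in bond order at the transition state of the 2-chlorophenyl member, and on average the two forming bonds stand at 30% of their change in bond order at the transition state of the 3-chlorophenyl member.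

Which of the two new bonds has come further in each member? N4-C1 is further along than N5-C6 at the transition state of the 4-cyanophenyl member, and at the transition state of the pentafluorophenyl member, N4-C1 is further along than N5-C6. In the two members bearing chlorine, N4-C1 is further along than N5-C6 at the transition state of the 3-chlorophenyl member, and at the transition state of the 2-chlorophenyl member, N5-C6 is less advanced than N4-C1.

How evenly do the two bonds change? The calculation assigns a synchronicity of 0.69 at the transition state of the 4-cyanophenyl member and a synchronicity of 0.70 at the transition state of the pentafluorophenyl member. Beside these stand a synchronicity of 0.76 at the transition state of the 2-chlorophenyl member and a synchronicity of 0.71 at the transition state of the 3-chlorophenyl member.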